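`O=[c:6]1[o:1][n:2][c:4](-[c:9]2ccc(-c3cccc(Cl)c3)cc2)[o:3]1`

Let us look at what is on the board. The five-membered ring runs O1, N2, C4, O3, C6 and back to O1. C6 carries a carbonyl oxygen outside the ring and sits between the two ring oxygens, O1 and O3. N2 is joined to O1 on one side and to C4 on the other. C4 carries the aryl carbon C9 of a biaryl, and the far ring of that biaryl bears a chlorine, meta to the link between the two rings.

We write the whole change as `O=[c:6]1[o:1][n:2][c:4](-[c:9]2ccc(-c3cccc(Cl)c3)cc2)[o:3]1>>O=[C:6]=[O:1].Clc1cccc(-c2cc[c:9]([N:2]=[C:4]=[O:3])cc2)c1`.

As drawn, from left to right, this step is a loss of carbon dioxide from a dioxazolone to an isocyanate (the Lossen type).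

Reading the two sides against each other, C9-N2 forms, while C9-C4, N2-O1 and C6-O3 break. C4-O3 rises to a double bond in the isocyanate, and O1-C6 rises to a double bond in carbon dioxide.

What should such a step cost? The forecaster reasoned that the barrier depends on how far the nitrogen-oxygen bond must stretch. It thought that bond weak. It reasoned that the migrating aryl ring could bridge C4 and N2 and stabilise the transition state. The forecaster judged the chlorine too remote to matter much. It concluded that this ring should open on moderate heating.

And where should the energy end up? The forecaster expected a downhill reaction. It reasoned that carbon dioxide and the conjugated aryl isocyanate should repay the loss of a ring with a weak nitrogen-oxygen single bond.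

Now we need a convention: unless something else is named, an energy here is an electronic energy at ωB97M-V/def2-TZVP on geometries from B3LYP-D3(BJ)/def2-SVP in the gas phase, and a barrier is counted from the reactant at its lowest located minimum.

The climb to the saddle point comes out as a 45.1 kcal/mol barrier in electronic energy above the reactant at its lowest located minimum at ωB97M-V/def2-TZVP//B3LYP-D3(BJ)/def2-SVP in the gas phase.

The blind forecast of 32.0 kcal/mol for the barrier in electronic energy above the reactant at its lowest located minimum at ωB97M-V/def2-TZVP//B3LYP-D3(BJ)/def2-SVP in the gas phase came out 13.1 kcal/mol too low.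

The first correction on our ladder brings us to a 41.8 kcal/mol barrier in electronic energy with zero-point energy above the reactant at its lowest located minimum at ωB97M-V/def2-TZVP//B3LYP-D3(BJ)/def2-SVP in the gas phase.

The next rung is a 42.6 kcal/mol barrier in enthalpy above the reactant at its lowest located minimum at ωB97M-V/def2-TZVP//B3LYP-D3(BJ)/def2-SVP in the gas phase.

Now comes the quantity that enters a rate expression for crossing the saddle point.

Here we reach a 40.2 kcal/mol barrier in free energy (harmonic, 1 atm) above the reactant at its lowest located minimum at ωB97M-V/def2-TZVP//B3LYP-D3(BJ)/def2-SVP in the gas phase.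

Treating the soft vibrations with care, we write a 40.8 kcal/mol barrier in free energy (low modes after Grimme, 1 atm) above the reactant at its lowest located minimum at ωB97M-V/def2-TZVP//B3LYP-D3(BJ)/def2-SVP in the gas phase.

The standard state is the last thing we vary, and it leaves us with a 40.2 kcal/mol barrier in free energy (harmonic, 1 M) above the reactant at its lowest located minimum at ωB97M-V/def2-TZVP//B3LYP-D3(BJ)/def2-SVP in the gas phase and a 40.8 kcal/mol barrier in free energy (low modes after Grimme, 1 M) above the reactant at its lowest located minimum at ωB97M-V/def2-TZVP//B3LYP-D3(BJ)/def2-SVP in the gas phase.

Where does the step lead?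

We start with a -45.7 kcal/mol reaction energy in electronic energy between the minima at the two ends of the path at B3LYP-D3(BJ)/def2-SVP in the gas phase.

We continue with a -40.8 kcal/mol reaction energy in electronic energy between the minima at the two ends of the path at ωB97M-V/def2-TZVP//B3LYP-D3(BJ)/def2-SVP in the gas phase.

We finish with a -37.8 kcal/mol reaction energy in electronic energy between the separate, relaxed molecules of the two sides at ωB97M-V/def2-TZVP//B3LYP-D3(BJ)/def2-SVP in the gas phase.

The blind forecast of -48.0 kcal/mol for the reaction energy in electronic energy between the separate, relaxed molecules of the two sides at ωB97M-V/def2-TZVP//B3LYP-D3(BJ)/def2-SVP in the gas phase came out 10.2 kcal/mol too low.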